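Start with the ring as drawn in `C[c:4]1[c:2](O)[n:9][nH][c:1]1O`. It has five members, two of them neighbouring nitrogens. N9 carries nothing outside the ring, and the nitrogen next to it carries a hydrogen. C1 is bonded to that hydrogen-bearing nitrogen, to C4 and to a hydroxyl group. C2 is bonded to N9, to C4 and to the other hydroxyl group. C4 stands between the two hydroxyl-bearing carbons and holds the methyl group.

Now the product, `C[C:4]1=[C:2](O)[N:9]2N[C@:1]21O`. C1 and N9 stand across the five-membered ring from each other, each bonded to the hydrogen-bearing nitrogen. In the product C1-N9 forms, so the old ring is bridged and the product is bicyclic. C1 ends up with four single bonds: to C4, to its hydroxyl oxygen and to both nitrogens. C2-C4 is drawn as a plain double bond in the product. At the saddle point the reacting atoms C1 and N9 form a ring of three atoms with the bridging nitrogen.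

What does a bench chemist want from a calculation on such a step? How high is the climb to that saddle point? And how far does the answer move when the same structures are handed to another method? A word on the convention comes before any number: energies are given in electronic energy at B3LYP-D3(BJ)/def2-SVP in the gas phase, unless something else is named, and a barrier is counted from the minimum at the reactant end of the path. The saddle point and the minima on either side of it were optimised there, and every other method was applied to those structures as they stood.

For the barrier at the level of the optimisation, the calculation gives a barrier of 92.5 kcal/mol in electronic energy above the minimum at the reactant end of the path at B3LYP-D3(BJ)/def2-SVP in the gas phase. With the dispersion term left off, it gives a barrier of 91.7 kcal/mol in electronic energy above the minimum at the reactant end of the path at B3LYP/def2-SVP//B3LYP-D3(BJ)/def2-SVP in the gas phase. The next functional and basis set give a barrier of 89.0 kcal/mol in electronic energy above the minimum at the reactant end of the path at M06-2X/def2-TZVP//B3LYP-D3(BJ)/def2-SVP in the gas phase. The third functional gives a barrier of 87.0 kcal/mol in electronic energy above the minimum at the reactant end of the path at ωB97M-V/def2-TZVP//B3LYP-D3(BJ)/def2-SVP in the gas phase.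

The reaction energies go in the same order of methods. At the level of the optimisation the calculation gives a reaction energy of 80.4 kcal/mol in electronic energy between the minima at the two ends of the path at B3LYP-D3(BJ)/def2-SVP in the gas phase. Next comes a reaction energy of 79.5 kcal/mol in electronic energy between the minima at the two ends of the path at B3LYP/def2-SVP//B3LYP-D3(BJ)/def2-SVP in the gas phase. Then the calculation gives a reaction energy of 74.3 kcal/mol in electronic energy between the minima at the two ends of the path at M06-2X/def2-TZVP//B3LYP-D3(BJ)/def2-SVP in the gas phase. For the third functional it gives a reaction energy of 73.6 kcal/mol in electronic energy between the minima at the two ends of the path at ωB97M-V/def2-TZVP//B3LYP-D3(BJ)/def2-SVP in the gas phase.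

That leaves the shifts in the barrier against the level of the geometries. According to the calculation, at B3LYP-D3(BJ)/def2-SVP, in electronic energy, the D3(BJ) dispersion term moves the barrier, counted from the minimum at the reactant end of the path, by 0.8 kcal/mol, which counts as about the same. For the second functional, going from B3LYP-D3(BJ)/def2-SVP to M06-2X/def2-TZVP//B3LYP-D3(BJ)/def2-SVP, in electronic energy in the gas phase, lowers the barrier, counted from the minimum at the reactant end of the path, by 3.5 kcal/mol. For the third, going from B3LYP-D3(BJ)/def2-SVP to ωB97M-V/def2-TZVP//B3LYP-D3(BJ)/def2-SVP, in electronic energy in the gas phase, lowers the barrier, counted from the minimum at the reactant end of the path, by 5.4 kcal/mol.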